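The forecaster had the two drawn structures, the list of bonds that change, and the name of the method. It had no geometry, no energy and no frequency to lean on. So the starting point is what anyone can read from the drawings.

The reactant is `[H]/N=[C:3](C#N)\[CH:4]=[N:5]\C=C`. C3 carries a cyano group and an imine nitrogen that bears a hydrogen, and it is joined to C4. C4 bears one hydrogen and is double-bonded to N5, which carries a vinyl group. The product is `[H]/N=[C:3](C#N)\[N+:5](C=C)=[C-:4]\[H]`. Here C3-N5 is a new bond and C3-C4 is lost, so C3 with its two groups has moved from the carbon to the neighbouring nitrogen. As drawn, N5 then has a formal positive charge and C4, left with its hydrogen alone, a formal negative one.

The forecaster reasoned that C3 would have to bridge C4 and N5 at the top of the path, partly bonded to both. It judged that the charge-separated product should be a poor trade for the ordinary imine, and it expected the cyano, imine and vinyl groups to give some help that would not cover the cost. From that the forecaster concluded that the barrier should be high. It also reasoned that the transition state should come late and look like the product. The old link from C3 to C4 was expected to be stretched well past a normal single bond, while the new link to N5 should already be close to single-bond length.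

Now to the optimised structures, geometry first. The new bond is the one to look at to begin with. The saddle point has C3-N5 measuring 1.53 Å at the transition state, against C3-N5 measuring 1.46 Å at the product end of the path. On this distance, the blind forecast of 1.62 Å for C3-N5 at the transition state is 0.09 Å longer than the calculated value and counts as a hit.

The bond that has to go starts with C3-C4 measuring 1.48 Å at the reactant end of the path. At the top of the path the calculation finds C3-C4 measuring 1.74 Å at the transition state. The forecast of 2.02 Å for C3-C4 is 0.28 Å longer than the calculated value.

That this point is a true saddle is seen from a single imaginary frequency of 523i cm-1. In that motion, of the stretching of the two forming and breaking bonds in the imaginary mode, C3-C4 makes up 88%.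

Lengths are one way of asking how far the two bonds have come; bond orders are another. A word on terms: by bond order is meant the Wiberg bond order in the IAO basis, by charge the IAO charge, at B3LYP-D3(BJ)/def2-SVP. The bridging carbon shows a C3-N5 bond order of 0.73 at the transition state and a C3-C4 bond order of 0.55. Put as progress, C3-N5 stands at 78% of its change in bond order, and C3-C4 stands at 49% of its change in bond order. Across both bonds, on average the two forming and breaking bonds stand at 64% of their change in bond order. As to where on the path the saddle point lies, the blind forecast that the transition state would be late holds: this is a late transition state.

The charges on the three atoms can be followed in the same way. C4 goes from 0.00 e on C4 at the reactant end of the path to -0.11 e on C4 at the transition state. For N5 the pair is -0.22 e on N5 at the reactant end of the path and -0.08 e on N5 at the transition state.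

What remains is the cost. For the energies a convention is needed: unless something else is named, an energy here is an electronic energy at ωB97M-V/def2-TZVP on geometries from B3LYP-D3(BJ)/def2-SVP in the gas phase, and a barrier is counted from the minimum at the reactant end of the path. The product side comes out with a reaction energy of 47.1 kcal/mol in electronic energy between the minima at the two ends of the path at ωB97M-V/def2-TZVP//B3LYP-D3(BJ)/def2-SVP in the gas phase. For the climb itself, two other methods on the same geometries can be set alongside. One gives a 76.4 kcal/mol barrier in electronic energy above the minimum at the reactant end of the path at B3LYP-D3(BJ)/def2-SVP in the gas phase. Another yields a 74.6 kcal/mol barrier in electronic energy above the minimum at the reactant end of the path at M06-2X/def2-TZVP//B3LYP-D3(BJ)/def2-SVP in the gas phase. The reference method arrives at a 75.3 kcal/mol barrier in electronic energy above the minimum at the reactant end of the path at ωB97M-V/def2-TZVP//B3LYP-D3(BJ)/def2-SVP in the gas phase. Against that number, the blind forecast of 63.0 kcal/mol for the barrier in electronic energy above the minimum at the reactant end of the path at ωB97M-V/def2-TZVP//B3LYP-D3(BJ)/def2-SVP in the gas phase lies 12.3 kcal/mol under the calculated value.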